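Let us put the reactant on the board as it stands at its own end of the path, every bond still as drawn: `C[C:6](=[CH:7][NH:2][C:8](N)=O)[CH3:3]`. We have a urea in which N2 carries the carbonyl carbon C8 on one side and the alkene carbon C7 on the other. C7 is double-bonded to C6, and C6 bears two methyl groups; one of them is C3, with the hydrogen H3 that we are going to watch.

On the product side we write two molecules, `[H]/[N:2]=[CH:7]/[C:6](C)=[CH2:3]` and `N[CH:8]=O`. Reading across, C8-H3 forms, C3-H3 breaks and N2-C8 breaks. Around them the skeleton is redrawn: C3-C6 rises to a double bond, C6-C7 drops to a single bond, and N2-C7 rises to a double bond. If we trace the atoms H3, C3, C6, C7, N2 and C8 with the marker, we go round a closed loop, and at the transition state the reacting atoms form a ring of six atoms.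

What do we want to know? How many stages does the path have? Where on it does the transition state lie? How do the hydrogen transfer and the parting of N2 from C8 stand against each other at the top? And how high is the climb?

Two conventions go in the corner of the board. For the bonding, by bond order is meant the Wiberg bond order in the IAO basis. For the energies, what follows is electronic energy at B3LYP-D3(BJ)/def2-SVP in the gas phase wherever nothing else is named, with each barrier counted from the minimum at the reactant end of the path.

On the overall form, the path has a single stage.

Now we walk along it and stop in the middle region, with our eyes on the hydrogen between its two carbons and on the link from the urea nitrogen to the carbonyl carbon: 49% into the stretch of the path in which the bonds change, the electronic energy at B3LYP-D3(BJ)/def2-SVP in the gas phase stands at 59.0 kcal/mol above the minimum at the reactant end of the path; C8-H3 is 1.66 Å long (bond order 0.15), C3-H3 is 1.14 Å long (0.79), N2-C8 is 2.03 Å long (0.52).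

Where is the summit from here? In the calculation, the transition state comes at 60% of the stretch of the path in which the bonds change, and judged by how far the bond changes have come, the transition state is central. For the two breaking bonds at that place, at the transition state, C3-H3 is less advanced than N2-C8.

The marks along the path for the individual bonds can go on the board as well. We find that N2-C8 reaches half of its change at 46% of the stretch of the path in which the bonds change. For the hydrogen, C3-H3 reaches half of its change at 61% of that stretch, and C8-H3 reaches half of its change at 61% of that stretch.

Past the summit we look at the same three contacts again, asking to which carbon the hydrogen now belongs and what remains between N2 and C8: 76% into the stretch of the path in which the bonds change, the electronic energy at B3LYP-D3(BJ)/def2-SVP in the gas phase stands at 56.5 kcal/mol above the minimum at the reactant end of the path; C8-H3 is 1.13 Å long (bond order 0.76), C3-H3 is 1.63 Å long (0.15), N2-C8 is 2.23 Å long (0.14).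

That leaves the height of the climb. The path itself has a barrier in electronic energy above the minimum at the reactant end of the path at B3LYP-D3(BJ)/def2-SVP in the gas phase that comes to 65.4 kcal/mol. On the same geometries, the second computation yields a barrier in electronic energy above the minimum at the reactant end of the path at ωB97M-V/def2-TZVP//B3LYP-D3(BJ)/def2-SVP in the gas phase that comes to 72.6 kcal/mol.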